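Bonds to make and break, read off `COC(=O)[c:8]1[n:3][n:4][cH:1][n:10][n:11]1.CN(C)C(=O)[C:6]#[CH:7]>>COC(=O)[C@@:8]12[N:3]=[N:4][C@@H:1]([N:10]=[N:11]1)[C:6](C(=O)N(C)C)=[CH:7]2`: C8-C7 and C1-C6 form, and what gets broken is only multiple-bond order, with every atom pair still joined.

The step drawn here, read from left to right, is a Diels-Alder reaction of an azine with an alkyne.

The left side holds two molecules. One is a six-membered ring, a tetrazine, built from C8, N3, N4, C1, N10 and N11. Its four nitrogens stand in two adjacent pairs, N3 with N4 and N10 with N11, and they leave C8 and C1 opposite each other across the ring. C8 carries a methyl ester group and C1 carries a hydrogen. The other molecule is a terminal alkyne: C7 carries a hydrogen and C6 carries a dimethylamide group through its carbonyl carbon. The drawn pairing joins the hydrogen-bearing alkyne end to the ester-bearing ring carbon, and the amide-bearing alkyne end to the ring carbon with the hydrogen.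

The right side is one molecule, a bicyclic cage with C8 and C1 as bridgeheads. Three two-atom bridges link them: N3-N4, N11-N10 and C7-C6. Any two bridges plus the bridgeheads make a six-membered ring, three such rings in all.

Each of C8-N3, C8-N11, N10-C1 and N4-C1 drops to a single bond. Each of N3-N4 and N11-N10 rises to a double bond. C7-C6, triple in the alkyne, is a double bond in the cage. C8 and C1 end up with four single bonds each.

The class is one in which two molecules become one; geometries, harmonic frequencies and energies are all computed at B3LYP-D3(BJ)/def2-SVP in the gas phase; the two reaction energies told here are taken between the separate, relaxed molecules of the two sides, as the product side's energy less the reactant side's; 298.15 K, every species an ideal gas at 1 atm; the entropy term means minus the temperature times the entropy of the product side less that of the reactant side, so lost entropy shows as a plus.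

A correction of +18.1 kcal/mol leads from this step's reaction energy of -47.0 kcal/mol in electronic energy to -28.9 kcal/mol in free energy.

The entropy term alone comes to +15.8 kcal/mol: the product is one molecule where two moved and turned freely, and that motion is now vibration; the remaining +2.3 kcal/mol of the correction comes from zero-point energy and thermal enthalpy.

Leaving the class aside and counting all 30,148 computed steps in which two molecules become one, none larger than 28 non-hydrogen atoms, the corrections have +18.1 kcal/mol as their median, and four in five of them lie from +16.0 kcal/mol to +19.8 kcal/mol; without a class to go by, the rule by the count of molecules gives the estimate: the electronic reaction energy plus 18.1 kcal/mol, with a margin of 2.1 kcal/mol. The margin is too narrow for some kinds of joining, though, whose correction is only about 15 kcal/mol.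

Taken by itself, this class has 182 counted steps with a median correction of +17.7 kcal/mol, and +15.7 kcal/mol to +19.3 kcal/mol holds four in five; this step's own correction lies inside that range.

On a further step of the class the estimate of the reaction energy in free energy is its electronic reaction energy plus 17.7 kcal/mol, with a margin of 2.0 kcal/mol (how far that range reaches from its median: at least four in five of the counted steps stay within that margin); the margins told here describe the correction's spread, not the reaction energy's accuracy.

On this step the rule by the count of molecules gives -28.9 kcal/mol, which is the computed value to the tenth.

By the class's rule the estimate is -47.0 kcal/mol plus 17.7 kcal/mol, or -29.3 kcal/mol: a gap of 0.4 kcal/mol to the computed -28.9 kcal/mol, inside that rule's margin of 2.0 kcal/mol; here the rule by the count of molecules comes nearer.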